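The reaction under discussion is `CCC[C:6]#[N+:2][S-:4].c1cncc([C:9]#[CH:7])c1>>CCC[c:6]1[n:2][s:4][c:9](-c2cccnc2)[cH:7]1`. A propyl group sits on C6, the carbon of the nitrile sulfide `CCC[C:6]#[N+:2][S-:4]`. C6 is drawn with a triple bond to N2, which bears the formal positive charge, and N2 in turn carries S4, which bears the formal negative charge. S4 is a terminal atom with no substituent of its own, and the propyl chain is the one group on this three-atom unit. In the partner `[CH:7]#[C:9]c1cccnc1` the alkyne has two distinct ends. C9 carries a six-membered ring with one ring nitrogen, attached through the ring carbon that stands two bonds from that nitrogen, while C7 is the terminal carbon and carries a hydrogen atom.

Read across the arrow, the connectivity of the product `CCC[c:6]1[cH:7][c:9](-c2cccnc2)[s:4][n:2]1` says which end meets which: C6-C7 and S4-C9 are the two new bonds. The sequence carbon, nitrogen, sulfur stays intact, and the nitrogen-sulfur bond is present on both sides. C6-N2 and C7-C9 are drawn as triple bonds in the reactants and as bonds of the new ring in the product. The product has a five-membered ring of one sulfur, one nitrogen and three carbon atoms. Its ring carbon next to nitrogen carries the propyl group, its ring carbon next to sulfur carries the six-membered ring, and the third ring carbon, between these two, keeps its hydrogen. The product as drawn bears no formal charge.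

How high is the saddle point on the way to this ring?

Energies are electronic, at B3LYP-D3(BJ)/def2-SVP; the barrier is counted from the complex of the two partners; each number in a solvent rests on single points at the gas-phase geometries and is set against the gas phase; 0.5 kcal/mol or less counts as about the same. The calculation arrives at a barrier of 15.9 kcal/mol in the gas phase. For acetonitrile, the conductor-like model raises the barrier by 0.2 kcal/mol; SMD lowers it by 0.2 kcal/mol: both count as about the same as in the gas phase. For toluene, the conductor-like model raises the barrier by 0.2 kcal/mol; SMD lowers it by 0.1 kcal/mol: both count as about the same as in the gas phase. Between the two solvents in the conductor-like model the barrier differs by 0.0 kcal/mol, which counts as about the same. Charges are IAO charges. The labelled atoms are, as drawn, C6, N2 and S4 of the nitrile sulfide and C7 and C9 of the alkyne; C6-C7 and S4-C9 form at them, and C6-N2 and C7-C9 are the two bonds whose order changes. At the transition state the labelled atoms bear about as much charge, signs aside, as at the reactant end of the path. Take 100 steps computed alike whose labelled atoms bear about as much charge, signs aside, at the transition state: acetonitrile in the conductor-like model lowers the barrier in 48 of them, leaves it about the same in 35 and raises it in 17; this step is among the 35 with about the same barrier; in SMD acetonitrile leaves this step's barrier about the same.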